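Notes for later, one step only. Start at the reactant end, with two separate molecules and no bond between them yet: `C[C:2]#[N+:5][CH2-:7].CC[CH:3]=[C:4](C)C>>CC[C@H:3]1[CH2:7][N:5]=[C:2](C)[C:4]1(C)C`. The step drawn here, read from left to right, is a 1,3-dipolar cycloaddition of a nitrile ylide to an alkene.

Go through the left-hand molecule atom by atom. C2 carries a methyl group and is drawn with a triple bond to N5, which bears the formal plus charge. N5 is joined to C7, a methylene end with the formal minus charge. The chain of reacting atoms runs C2, N5, C7, and its two outer atoms are C2 and C7.

The other molecule has a double bond between C3 and C4. C3 carries an ethyl group and one hydrogen; C4 carries two methyl groups and no hydrogen.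

The product is drawn with a ring of five atoms, four carbons and one nitrogen. Reading the labels round it gives C3, C7, N5, C2, C4 and back to C3. N5 is drawn there with a double bond to C2, and the formal charges are gone. Two bonds form: C2-C4 and C7-C3. C4-C3 drops to a single bond. So the methyl-bearing end of the chain meets the carbon with two methyl groups, and the methylene end meets the carbon with the ethyl group.

Two conventions go here, ahead of any numbers. In these notes, unless something else is named, an energy here is an electronic energy at B3LYP-D3(BJ)/def2-SVP in the gas phase and a barrier is counted from the complex of the two partners. For the bonds, bond orders are Wiberg bond orders in the IAO basis and charges are IAO charges.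

Where does the transition state lie? 34% of the stretch of the path in which the bonds change lies before the transition state. The atoms to look at there are C2 and C4, and C7 and C3. 34% of the way along the stretch of the path in which the bonds change, the electronic energy at B3LYP-D3(BJ)/def2-SVP in the gas phase lies 13.3 kcal/mol above the complex of the two partners; C2-C4 measures 2.39 Å (bond order 0.23), C7-C3 measures 2.53 Å (0.24).

How high is the climb? It comes out as a barrier of 13.3 kcal/mol at B3LYP-D3(BJ)/def2-SVP in the gas phase, in electronic energy, above the complex of the two partners. Beside it stands a barrier of 14.7 kcal/mol at ωB97M-V/def2-TZVP//B3LYP-D3(BJ)/def2-SVP in the gas phase, in electronic energy, above the complex of the two partners.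

How far have the bond changes come at the transition state? Judged by how far the bond changes have come at the transition state, 24% on average (under 40% early, over 60% late), the transition state is early; the per cent of the stretch says where it lies on the way, which is another measure.

Do C2-C4 and C7-C3 change one after the other, or side by side? Along the path C7-C3 and C2-C4 change together. C7-C3 and C2-C4 are about equally far along at the transition state. Along the path the bonds change in one stage.

What about each new bond taken on its own? C2-C4 has made half of its change by 53% of the stretch of the path in which the bonds change, and C7-C3 has made half of its change by 51% of that stretch.

Back to C2 and C4, and C7 and C3, for the next look. 97% of the way along the stretch of the path in which the bonds change, the electronic energy at B3LYP-D3(BJ)/def2-SVP in the gas phase lies 44.7 kcal/mol below the complex of the two partners; C2-C4 measures 1.74 Å (bond order 0.88), C7-C3 measures 1.71 Å (0.93). At 97% of that stretch the path is not yet at its end: the energy there lies 16.9 kcal/mol above the minimum at the product end of the path. The whole step comes with a -61.6 kcal/mol reaction energy at B3LYP-D3(BJ)/def2-SVP in the gas phase, in electronic energy, between the minima at the two ends of the path. B3LYP-D3(BJ)/def2-SVP puts this step's reaction energy too high: on the same geometries ωB97M-V/def2-TZVP gives -70.9 kcal/mol.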